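`[BH3-:4][NH3+:9].CC[C:5](C(F)F)=[O:3]>>[BH2:4][NH2:9].CC[C@@H:5](C(F)F)[OH:3]`

`[BH3-:4][NH3+:9].FC(F)[C:5](c1ccccc1Cl)=[O:3]>>[BH2:4][NH2:9].FC(F)[C@H:5](c1ccccc1Cl)[OH:3]`

Taken from left to right as drawn, each of the two reactions is a transfer of two hydrogens from an amine borane to a carbonyl group.

The ethyl member and the 2-chlorophenyl member share their amine borane, and in each the carbonyl partner bears a difluoromethyl group on the carbonyl carbon C5. Two molecules stand on the left-hand side of each reaction. The amine borane has boron B4 bonded to nitrogen N9, with a formal charge on each of these atoms; H4 sits on B4 and H9 on N9. The carbonyl partner has C5 double-bonded to O3. Two molecules stand on the right-hand side as well: the boron-nitrogen compound, with B4 and N9 uncharged, and an alcohol. The right-hand side has two bonds that the left-hand side lacks, H9-O3 and H4-C5. Two bonds of the left-hand side are gone, H9-N9 and B4-H4, and C5-O3 drops to a single bond. The one group that is changed is the remaining substituent on C5: an ethyl group in the ethyl member, a 2-chlorophenyl group in the 2-chlorophenyl member. On both sides of each reaction this group sits directly on C5, an atom whose bonds change. Its chlorine stands further off, on the ring carbon adjacent to the one attached to C5.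

Neither the kind of energy nor the medium changes: each number is an electronic reaction energy in the gas phase; either member's reaction energy is a difference between the separate, relaxed molecules of the two sides: right-hand side less left-hand side; the same structures, those optimised at B3LYP-D3(BJ)/def2-SVP, are used at both levels; lower means further towards the negative; at 1.0 kcal/mol or less apart, two reaction energies are too close to call.

At B3LYP/def2-SVP the reaction energy of the ethyl member is -24.4 kcal/mol and that of the 2-chlorophenyl member -27.3 kcal/mol; the two differ by 2.9 kcal/mol, with the 2-chlorophenyl member the lower.

At B3LYP-D3(BJ)/def2-SVP, -24.6 kcal/mol is computed as the reaction energy of the ethyl member, -27.6 kcal/mol as that of the 2-chlorophenyl member, so that the 2-chlorophenyl member lies 3.0 kcal/mol lower.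

Subtracting the ethyl member's reaction energy from the 2-chlorophenyl member's gives the energy of a formal exchange: the 2-chlorophenyl member's reaction forwards, the ethyl member's backwards.

The shifts from B3LYP/def2-SVP to B3LYP-D3(BJ)/def2-SVP are -0.2 kcal/mol (the ethyl member) and -0.3 kcal/mol (the 2-chlorophenyl member); the difference reads -2.9 kcal/mol at B3LYP/def2-SVP and -3.0 kcal/mol at B3LYP-D3(BJ)/def2-SVP and so changes by 0.1 kcal/mol.

In this class, where 275 pairs of 255 reactions are counted, one reaction energy shifts by 0.5 kcal/mol and a pair's difference by 0.3 kcal/mol (median sizes); in eight pairs out of ten the difference changes by 0.6 kcal/mol at most; of 204 pairs with a lower member at B3LYP/def2-SVP, that member is still the lower at B3LYP-D3(BJ)/def2-SVP in 189, the other one in none, and the call is too close in 15; the pairs counted for the class include this pair.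

Looking ahead to the next pair of this class, estimate the difference at B3LYP-D3(BJ)/def2-SVP by the one at B3LYP/def2-SVP; eight times out of ten the two lie within 0.6 kcal/mol; the lower member stays the lower in 189 of 204 pairs that can be ranked; single reaction energies are shifted more, but less than twice as much: 0.5 kcal/mol against 0.3 kcal/mol in the median; the 0.6 kcal/mol reflects how the differences scatter, not how accurate either level is.

In this pair the difference changes by 0.1 kcal/mol, within the rule's 0.6 kcal/mol; the ranking is the same both times: the 2-chlorophenyl member lies lower at B3LYP/def2-SVP and at B3LYP-D3(BJ)/def2-SVP.

How often such an estimate holds was counted on some computed cases of the class; for further cases it may hold less often.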